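The bonds to be made and the bonds to be lost are named by the atom labels of the reaction `CS[CH:8]=[C:7]=O.FC(F)(F)c1cccc([CH:5]=[O:1])c1>>CS[C@H:8]1[C:7](=O)[O:1][C@@H:5]1c1cccc(C(F)(F)F)c1`. The step drawn here, read from left to right, is a [2+2] cycloaddition of a ketene with a carbonyl compound to a beta-lactone. The left side holds two molecules. In the ketene `CS[CH:8]=[C:7]=O`, C8 is doubly bonded to C7, and C7 is doubly bonded to an oxygen atom that carries no label; C8 also bears one hydrogen atom and a methylsulfanyl group. The carbonyl compound `[O:1]=[CH:5]c1cccc(C(F)(F)F)c1` is an aldehyde: C5 is the aldehyde carbon, doubly bonded to O1, and it also bears one hydrogen atom and a benzene ring with a trifluoromethyl group in the meta position. The right side holds one molecule, `CS[C@H:8]1[C:7](=O)[O:1][C@@H:5]1c1cccc(C(F)(F)F)c1`, which contains a four-membered ring with one oxygen atom in it. Two bonds form: C8-C5 joins the terminal carbon of the ketene to the aldehyde carbon, and C7-O1 joins the central carbon of the ketene to the aldehyde oxygen. C8-C7 drops to a single bond, and C5-O1 drops to a single bond. Each of the four labelled atoms gains one neighbour: C8 and C5 each pass from three neighbours to four, C7 from two to three, and O1 from one to two. C7 ends up bearing two oxygen atoms, O1 and the unlabelled one. C8 and C5 each carry four different substituents in the product, and both are drawn as stereocentres with a defined configuration. The geometries, the harmonic frequencies and the energies all come from one level, B3LYP-D3(BJ)/def2-SVP in the gas phase; a reaction energy here is the product side's energy less the reactant side's, taken between the separate, relaxed molecules of the two sides; in this class two molecules become one; 298.15 K, every species an ideal gas at 1 atm. This step's reaction energy: -27.9 kcal/mol in electronic energy, -10.5 kcal/mol in free energy; the correction is +17.4 kcal/mol. By itself the entropy term is +14.2 kcal/mol: of two molecules' translation and rotation only one molecule's is left in the product; the remaining +3.2 kcal/mol of the correction comes from zero-point energy and thermal enthalpy. Class aside, over 22,021 computed steps in which two molecules become one, none larger than 28 non-hydrogen atoms, +18.1 kcal/mol is the median correction, and from +16.1 kcal/mol to +19.7 kcal/mol lie four in five; so a step of no known class is estimated by its electronic reaction energy plus 18.1 kcal/mol, with 2.0 kcal/mol as the margin. The margin is too narrow for some kinds of joining, though, whose correction is only about 15 kcal/mol. In this class by itself 383 steps are counted: a median correction of +18.2 kcal/mol, with four in five from +17.1 kcal/mol to +19.0 kcal/mol; this step lies inside that range. To estimate the reaction energy in free energy of a further step of this class, add 18.2 kcal/mol to its electronic reaction energy and allow 1.1 kcal/mol (how far that range reaches from its median); what the margin covers is the correction's spread, not the error of a reaction energy. The coarser rule, worked on this step, gives -9.8 kcal/mol where the calculation has -10.5 kcal/mol: 0.7 kcal/mol apart, inside the coarser rule's margin of 2.0 kcal/mol. With the class known, -27.9 kcal/mol plus 18.2 kcal/mol comes to -9.7 kcal/mol, which leaves 0.8 kcal/mol to the computed -10.5 kcal/mol, inside the class's margin of 1.1 kcal/mol; here the coarser rule comes nearer.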